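In `CC(=O)[C:3]1=[CH:2][CH2:7][S:6][CH:8]=[CH:1]1>>CC(=O)/[C:3]([CH:2]=[CH2:7])=[CH:1]/[CH:8]=[S:6]` the bonds to be made and broken lie between the labelled atoms S6, C7, C2, C3, C1 and C8. As drawn, from left to right, this step is a six-electron ring opening of a 2H-thiopyran, in which the bond from sulfur to the saturated ring carbon breaks, to an open-chain thiocarbonyl compound with a cis middle double bond. The reactant is a six-membered ring of five carbons and one sulfur, with two carbon-carbon double bonds in the ring and an acetyl group on one ring carbon. The product is an open chain with three double bonds along its backbone, capped by sulfur at one end and by a methylene group at the other. The bond lost is S6-C7, and no pair of atoms unbonded in the reactant is bonded in the product. S6-C8 rises to a double bond, C7-C2 rises to a double bond and C3-C1 rises to a double bond. C2-C3 drops to a single bond and C1-C8 drops to a single bond. The acetyl group stands on C3, which bears no hydrogen; C1, C2 and C8 carry one hydrogen each, and C7 carries two. In this class one molecule becomes another; for both reaction energies the reactant side's energy is taken off the product side's: a difference between the reactant and the product, each at its lowest located minimum; a single level serves throughout, B3LYP-D3(BJ)/def2-SVP in the gas phase, for geometries and harmonic frequencies too; 298.15 K, every species an ideal gas at 1 atm. A correction of -2.5 kcal/mol leads from this step's reaction energy of 19.3 kcal/mol in electronic energy to 16.8 kcal/mol in free energy. The entropy term alone comes to -1.9 kcal/mol: as many molecules leave as entered, and what changes is mostly vibration; zero-point energy and thermal enthalpy make up the other -0.6 kcal/mol of the correction. Over all 14,077 computed steps in which one molecule becomes another, whatever their class, none larger than 26 non-hydrogen atoms, the median correction is 0.0 kcal/mol, four in five from -1.7 kcal/mol to +2.8 kcal/mol; for any such step of a class not counted here the electronic reaction energy stands as the estimate; margin 2.8 kcal/mol. Set apart as this class, 290 counted steps show a median correction of -2.8 kcal/mol, with -3.5 kcal/mol to -2.0 kcal/mol for four in five; this step lies inside that range. With the class known, take 2.8 kcal/mol off a further step's electronic reaction energy to get the one in free energy, with a margin of 0.8 kcal/mol, that range's farthest reach from its median; the two margins come from how far the corrections scatter; the error of the level itself is in neither. Worked on this step, the rule by the count of molecules keeps 19.3 kcal/mol; computed: 16.8 kcal/mol; 2.5 kcal/mol apart, inside the count's margin of 2.8 kcal/mol. With the class known, 19.3 kcal/mol less 2.8 kcal/mol comes to 16.5 kcal/mol, which leaves 0.3 kcal/mol to the computed 16.8 kcal/mol, inside the class's margin of 0.8 kcal/mol; on this step the class's rule is the closer of the two.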